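Step to keep in mind, drawn with labels: `CN(C)[C:4](=[CH2:7])[O:3][CH2:2]/[CH:6]=[CH:1]/CC#N>>CN(C)[C:4]([CH2:7][C@@H:1](CC#N)[CH:6]=[CH2:2])=[O:3]`. Reading the left side, C4 carries three things: the dimethylamino group, O3, and a double bond to C7, which is a bare methylene end. O3 is bonded to C2, a methylene carbon, and C2 is attached to C6. C6 and C1 share the other carbon-carbon double bond, drawn trans, with one hydrogen on each. C1 also carries the cyanomethyl group, whose cyano group stays outside the chain of reacting atoms.

Now count along the backbone: C7, C4, O3, C2, C6, C1. That makes six atoms in a row, with a double bond at each end and the single carbon-oxygen bond O3-C2 in the middle.

Now the right side. C7 is bonded to C1, and O3 has lost its link to C2. So C7-C1 forms and O3-C2 breaks. C4-O3 rises to a double bond and C2-C6 rises to a double bond, while C7-C4 drops to a single bond and C6-C1 drops to a single bond. C4 ends up as the carbonyl carbon of a dimethylamide group. C2 and C6 end up as a vinyl group on C1. C1 is now a stereocentre bearing hydrogen, the cyanomethyl group, the vinyl group and the C7 methylene that links it to the amide carbon. Reactant and product are isomers as drawn: no atom leaves and none comes in.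

At the saddle point, the calculation has the six reacting atoms in a ring, a chair. How high is the barrier to this chair?

Each number in a solvent rests on single points at the gas-phase geometries, in electronic energy at B3LYP-D3(BJ)/def2-SVP, and is set against the gas phase; the barrier is counted from the minimum at the reactant end of the path; up to 0.5 kcal/mol counts as about the same. The calculation gives this step a barrier of 18.2 kcal/mol in the gas phase. For acetonitrile, the conductor-like model leaves the barrier unchanged to the tenth of a kcal/mol; SMD raises it by 0.4 kcal/mol: both count as about the same as in the gas phase. For toluene, the conductor-like model leaves the barrier unchanged to the tenth of a kcal/mol; SMD raises it by 0.2 kcal/mol: both count as about the same as in the gas phase. Between the two solvents in the conductor-like model the barrier differs by 0.0 kcal/mol, which counts as about the same. The charges are IAO charges. The labelled atoms are the six of the drawn chain, C7, C4, O3, C2, C6 and C1, and the bonds that change at them are C7-C1, which forms, O3-C2, which breaks, C4-O3 and C2-C6, which rise to double bonds, and C7-C4 and C6-C1, which drop to single bonds. Signs aside, the labelled atoms bear 0.18 e more charge at the transition state than at the reactant end of the path. In every 100 steps computed alike whose labelled atoms bear over 0.10 e more charge, signs aside, at the transition state, acetonitrile in the conductor-like model lowers the barrier in 64, raises it in 15 and leaves it about the same in 21: this step belongs to the 21 with about the same barrier; in SMD acetonitrile leaves this step's barrier about the same.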